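The forecaster saw the drawn structures, the bonds that change, the level, the medium and what was asked. It saw no number of the calculation. The reaction as drawn is `Clc1cccc([N:5]=[N+:4]=[N-:2])c1.CC(=O)O[CH:8]=[CH2:9]>>CC(=O)O[C@H:8]1[N:5](c2cccc(Cl)c2)[N:4]=[N:2][CH2:9]1`. The step drawn here, read from left to right, is a 1,3-dipolar cycloaddition of an azide to an alkene. Partner A is `[N-:2]=[N+:4]=[N:5]c1cccc(Cl)c1`, which bears N2, N4 and N5, and partner B is `[CH2:9]=[CH:8]OC(C)=O`, which bears C8 and C9. In the drawing, N2 is the terminal nitrogen, N4 the central one, and N5 carries the aryl ring, which has a chlorine meta to the azide. C8 carries the ester oxygen, and C9 is the methylene end of the double bond. Two bonds form, N5-C8 and N2-C9. The product is a five-membered ring of N5, N4, N2, C9 and C8, in which C8-C9 drops to a single bond and N5-N4 drops to a single bond.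

The forecaster reasoned that the ester oxygen on C8 would push electron density onto C9. It expected C9 to be the nucleophilic end of the alkene. It also expected the chlorinated aryl group on N5 to make partner A a somewhat better electron acceptor. The leading orbital pairing should therefore put N2 in close contact with C9 early. The bond to C8 was thought to lag because C8 should carry less density and should be more encumbered by the ester group and the aryl ring on N5. The forecaster concluded that N2-C9 would be noticeably shorter than N5-C8 at the transition state. The forecaster thought the barrier would be set by the cost of distorting both partners against the gain from the two new bonds. It argued that partner B would be only mildly activated. It expected partner A to lose some conjugation on bending. It reasoned that counting from the complex of the two partners would add to the climb. The forecaster judged that the ring would stand far from its final geometry while the orbital reorganisation would be clearly under way. It concluded that the transition state would be central.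

Energies are given in electronic energy at ωB97M-V/def2-TZVP//B3LYP-D3(BJ)/def2-SVP in the gas phase and a barrier is counted from the complex of the two partners, unless something else is named. In the calculation, the path runs in one stage. Level after level on the same structures (the saddle point and the minima on both sides, from B3LYP-D3(BJ)/def2-SVP), the barrier in electronic energy above the complex of the two partners in the gas phase reads 18.9 kcal/mol at B3LYP-D3(BJ)/def2-SVP, 16.6 kcal/mol at B3LYP-D3(BJ)/6-31G(d), 22.6 kcal/mol at ωB97X-D/def2-SVP, 24.9 kcal/mol at ωB97X-D/def2-TZVP and 23.4 kcal/mol at ωB97M-V/def2-TZVP. The blind forecast of 23.0 kcal/mol for the barrier in electronic energy above the complex of the two partners at ωB97M-V/def2-TZVP//B3LYP-D3(BJ)/def2-SVP in the gas phase lies 0.4 kcal/mol under the calculated value and counts as a hit. The ring closure comes with a -28.3 kcal/mol reaction energy in electronic energy between the minima at the two ends of the path at ωB97M-V/def2-TZVP//B3LYP-D3(BJ)/def2-SVP in the gas phase. At the saddle point, the partners have paid for their new shapes: the electronic distortion energy of partner A at B3LYP-D3(BJ)/def2-SVP in the gas phase, 24.0 kcal/mol, is larger than that of partner B, 7.4 kcal/mol. Against that cost stands an electronic interaction energy of -20.9 kcal/mol between the two distorted partners at the transition state at B3LYP-D3(BJ)/def2-SVP in the gas phase.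

The optimised saddle point has N2-C9 measuring 2.06 Å at the transition state. The forecast of 2.05 Å for N2-C9 is 0.01 Å shorter than the calculated value and counts as a hit. Then comes N5-C8 measuring 2.20 Å. The forecast of 2.35 Å for N5-C8 is 0.15 Å longer than the calculated value and counts as a hit. The finished ring ends up with N5-C8 measuring 1.44 Å at the product end of the path and N2-C9 measuring 1.48 Å.

How far have the bonds come? Charges are IAO charges and bond orders are Wiberg bond orders in the IAO basis, at B3LYP-D3(BJ)/def2-SVP. The new bonds stand at an N5-C8 bond order of 0.29 at the transition state and an N2-C9 bond order of 0.42. Inside the partners, the calculation has an N5-N4 bond order of 1.35, a C8-C9 bond order of 1.49 and an N2-N4 bond order of 2.09. N5-C8 has made 29% of its change in bond order, and N2-C9 has made 41% of its change in bond order. The two forming bonds have made 35% of their change in bond order on average, with a synchronicity of 0.82 at the transition state. The blind forecast that the transition state would be central does not hold: this is an early transition state.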